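The bonds to be broken in `N#C[C:7]1=[C:2](C#N)[C@H:9]2[CH2:11][CH2:6][C@@H:3]1[CH:4]=[C:10]2C=O>>N#C[c:7]1[c:2](C#N)[cH:9][c:10](C=O)[cH:4][cH:3]1.[CH2:11]=[CH2:6]` are C9-C11 and C3-C6; no bond has to be made between atoms that start apart. In the reactant, C3 and C9 each carry one hydrogen and are joined through three separate two-carbon links: C7 and C2, C4 and C10, C6 and C11. The link through C7 and C2 is a double bond with a cyano group on each carbon, the cyano group of C2 standing next to C9 and that of C7 next to C3. The link through C4 and C10 is a second double bond; C10 carries a formyl group and is bonded to C9, while C4 carries a hydrogen and is bonded to C3. C6 and C11 are methylene carbons joined by a single bond, C11 attached to C9 and C6 attached to C3. In the products, C2, C3, C4, C7, C9 and C10 make up a new benzene ring, where C3 and C9 each bear one hydrogen and two ring neighbours. C6-C11 rises to a double bond in the ethene that departs. This reaction's class has a card (the numbers of one class's reactions, counted together), which rests on 34 reactions of our own computing; each is, as drawn, a retro-Diels-Alder loss of an alkene from a bicyclooctadiene to an arene; these reactions all start from a bicyclooctadiene with cyano groups on both carbons of one double bond and a group on the other double bond. The level is ωB97M-V/def2-TZVP//B3LYP-D3(BJ)/def2-SVP in the gas phase, the energies are electronic, and a barrier counts from the minimum at the reactant end of the path. Eight of ten barriers of the card lie between 36.2 kcal/mol and 37.2 kcal/mol; the median is 36.8 kcal/mol. On its own members, one left out at a time, the card's estimate errs by 0.4 kcal/mol on the mean and stays within two kcal/mol for 100% of them. This reaction's own estimate, made without it, is 36.9 kcal/mol. This reaction's barrier from the calculation itself is 36.8 kcal/mol. Against the card's middle eight tenths this barrier lies inside the span. At 0.1 kcal/mol too high, the estimate's miss is smaller than the card's mean error of 0.4 kcal/mol. Of the two breaking bonds the card counts, in each reaction, the shorter and the longer; at the saddle point, the shorter breaking bond (C9-C11 here): between 2.08 Å and 2.11 Å in eight of ten of the card's reactions, 2.10 Å by the card's estimate, 2.09 Å in the calculation; the longer breaking bond (C3-C6 here): between 2.12 Å and 2.16 Å in eight of ten of the card's reactions, 2.13 Å by the card's estimate, 2.17 Å in the calculation.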